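What sits at the reacting atoms of `C[S@@:6](=[O:7])[C:5](C)(Cc1cccnc1)[CH3:1]>>C[S:6][OH:7].C[C:5](Cc1cccnc1)=[CH2:1]`?

The step drawn here, read from left to right, is a sulfoxide syn elimination.

In `C[S@@:6](=[O:7])[C:5](C)([CH3:1])Cc1cccnc1`, S6 is a stereocentre carrying a methyl group, a double bond to O7, and C5. C5 is a quaternary carbon: besides S6 it bears C1, a further methyl group, and a methylene group that links it to a pyridine ring, at the ring carbon two bonds from the nitrogen. C1 is a methyl carbon, and H1 is one of its three hydrogens.

Which bonds change? Two bonds break, C5-S6 and H1-C1, and one new bond forms, H1-O7. H1 therefore passes from C1 to O7, while the sulfur leaves C5.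

What does the step give? It gives two separate molecules. `C[S:6][OH:7]` is a sulfenic acid: O7 now bears the former H1 and a single bond to S6, and S6 is no longer a stereocentre. In `[CH2:1]=[C:5](C)Cc1cccnc1`, C1-C5 rises to a double bond, which makes C1 a methylene end of an alkene and leaves C5 with three neighbours.

Both barriers are electronic energies in the gas phase, counted from the reactant at its lowest located minimum, on geometries from B3LYP-D3(BJ)/def2-SVP.

+5.1 kcal/mol: by so much this step's barrier moves from B3LYP-D3(BJ)/def2-SVP, 24.0 kcal/mol, to B3LYP-D3(BJ)/def2-TZVP, 29.1 kcal/mol. Eight of ten of the 121 steps of its class computed alike show a move between +5.0 kcal/mol and +7.2 kcal/mol, with a median of +6.1 kcal/mol: this step lies inside that span. The B3LYP-D3(BJ)/def2-TZVP barrier of a next step computed alike is estimated from its B3LYP-D3(BJ)/def2-SVP barrier by adding the class's median, and 1.1 kcal/mol is the allowance: it held in eight of ten or more of these steps. This step's own barriers, 24.0 kcal/mol at B3LYP-D3(BJ)/def2-SVP and 29.1 kcal/mol at B3LYP-D3(BJ)/def2-TZVP, differ by 5.1 kcal/mol; the class's median added gives a sum of 30.1 kcal/mol, 1.0 kcal/mol away: within the allowance. This step does not belong to the 121 steps counted.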